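I start at the reactant end, with the two molecules as drawn. I write the step down: `COC(=O)[C:2]#[N+:4][N-:7]C.c1coc([C:1]#[CH:9])n1>>COC(=O)[c:2]1[n:4][n:7](C)[c:1](-c2ncco2)[cH:9]1`. The step drawn here, read from left to right, is a 1,3-dipolar cycloaddition of a nitrile imine to an alkyne.

I take the left partner first, `COC(=O)[C:2]#[N+:4][N-:7]C`. I read it along its chain. The ester group is bonded to C2. C2 is triply bonded to N4. N4 carries the positive formal charge. N7 is singly bonded to N4, carries the negative formal charge and bears a methyl group. That gives me a chain of three atoms, C2, N4 and N7, with a carbon at one end and a nitrogen at the other.

Now the right partner, `c1coc([C:1]#[CH:9])n1`. C1 and C9 share a triple bond. C9 is the terminal carbon and carries the one hydrogen of the alkyne. C1 carries the oxazole ring, attached at the ring carbon between its oxygen and its nitrogen.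

Next I read the right side of the arrow. I find a new ring of five atoms. I walk round it. C2 is joined to N4, N4 to N7, N7 to C1, C1 to C9, and C9 back to C2. Two bonds must form, and I name them. C2-C9 is a new bond. N7-C1 is a new bond. C2-N4 and C9-C1 are triple bonds on the left and ring bonds on the right. The ester group stays on C2, the methyl group on N7, the oxazole ring on C1 and the hydrogen on C9.

That settles the drawing. Now I turn to the calculation, and I fix its terms. What follows is electronic energy at B3LYP-D3(BJ)/def2-SVP in the gas phase, with each barrier counted from the complex of the two partners, wherever nothing else is named. Bond orders are Wiberg bond orders in the IAO basis.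

Where does the transition state lie? The transition state comes at 16% of the stretch of the path in which the bonds change. I turn to the atoms C2, C9, N7 and C1. 16% of the way along the stretch of the path in which the bonds change, the electronic energy at B3LYP-D3(BJ)/def2-SVP in the gas phase lies 6.7 kcal/mol above the complex of the two partners; C2-C9 measures 2.26 Å (bond order 0.23), N7-C1 measures 2.61 Å (0.12). The climb comes out as a barrier of 6.7 kcal/mol at B3LYP-D3(BJ)/def2-SVP in the gas phase, in electronic energy, above the complex of the two partners. Beside it, the calculation also gives a barrier of 10.5 kcal/mol at ωB97M-V/def2-TZVP//B3LYP-D3(BJ)/def2-SVP in the gas phase, in electronic energy, above the complex of the two partners.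

Do C2-C9 and N7-C1 change together, or one after the other? Along the path N7-C1 lags behind C2-C9. C2-C9 reaches half of its change at 39% of the stretch of the path in which the bonds change. N7-C1 reaches half of its change at 63% of that stretch.

Now I look at C2-C9 and N7-C1 once more. 76% of the way along the stretch of the path in which the bonds change, the electronic energy at B3LYP-D3(BJ)/def2-SVP in the gas phase lies 51.2 kcal/mol below the complex of the two partners; C2-C9 measures 1.49 Å (bond order 1.14), N7-C1 measures 1.87 Å (0.80). The path goes on beyond the point at 76% of that stretch: the energy there is still 61.0 kcal/mol above the minimum at the product end of the path. The step carries a -112.2 kcal/mol reaction energy at B3LYP-D3(BJ)/def2-SVP in the gas phase, in electronic energy, between the minima at the two ends of the path.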